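Notes to self on the bromide exchange. Start at the reactant end, where every bond is still as drawn. The two partners are the free anion `[Br-:8]` and the bromoacetate ester `COC(=O)[CH2:9][Br:4]`. In the ester, C9 is a methylene carbon. It carries two hydrogens, the bromine Br4, and the carbonyl carbon of the methyl ester group. Br8 holds the formal negative charge and is bonded to nothing.

The products are `COC(=O)[CH2:9][Br:8]` and `[Br-:4]`. Reading the labels across the arrow, two bonds change: Br8-C9 forms and C9-Br4 breaks. The ester group is drawn the same on both sides. The product ester is the same molecule as the starting ester, only with the other bromine on C9, and the charge ends up on Br4.

Questions to carry along the path. Where do the two bromines stand relative to C9 at a point on the way up? Where does the transition state lie in the stretch in which the bonds change? How high is the barrier? Does the path have one stage or several? What do the two changing bonds look like near the product end?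

Conventions, so I do not mix things up later: by bond order is meant the Wiberg bond order in the IAO basis, by charge the IAO charge. For the energies, energies are given in electronic energy at B3LYP-D3(BJ)/ma-def2-SVP (with p functions on hydrogen) in a conductor-like polarizable continuum model of acetonitrile, unless something else is named, and a barrier is counted from the complex of the two partners; the geometries were optimised in that medium too.

Now walk the path. On the reactant side of the stretch, the things to look at are the two distances from C9 to its bromines and their bond orders: at 27% of the stretch of the path in which the bonds change the electronic energy at B3LYP-D3(BJ)/ma-def2-SVP (with p functions on hydrogen) in a conductor-like polarizable continuum model of acetonitrile is 9.5 kcal/mol above the complex of the two partners, with Br8-C9 at 2.75 Å (bond order 0.19), C9-Br4 at 2.28 Å (0.70).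

Next thing to locate is the top. In the calculation, the transition state comes at 50% of the stretch of the path in which the bonds change. On its character, judged by how far the bond changes have come, the transition state is central. For each of the two bonds there is a midpoint to note. C9-Br4 is half changed at 46% of the stretch of the path in which the bonds change. Br8-C9 is half changed at 54% of that stretch. As for the shape of the whole event, along the path the bonds change in one stage.

How high is the top? The path's own level yields a 12.7 kcal/mol barrier in electronic energy above the complex of the two partners at B3LYP-D3(BJ)/ma-def2-SVP (with p functions on hydrogen) in a conductor-like polarizable continuum model of acetonitrile. A single-point energy on the same geometries returns an 18.6 kcal/mol barrier in electronic energy above the complex of the two partners at ωB97M-V/def2-TZVP//B3LYP-D3(BJ)/ma-def2-SVP (with p functions on hydrogen) in a conductor-like polarizable continuum model of acetonitrile. Keep both numbers side by side in these notes, each with its own label.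

Finally, go to the product end and look again at the same two distances around C9, now with Br8 as the bromine attached to the ester and Br4 as the departing anion: at 99% of the stretch of the path in which the bonds change the electronic energy at B3LYP-D3(BJ)/ma-def2-SVP (with p functions on hydrogen) in a conductor-like polarizable continuum model of acetonitrile is 3.3 kcal/mol above the complex of the two partners, with Br8-C9 at 2.03 Å (bond order 0.90), C9-Br4 at 3.00 Å (0.06).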